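I start at the reactant end of the path, with the compound as a chemist draws it: `[N-]=[N+]=Nc1cccc(C(=O)C(F)(F)F)n1`. It is a pyridine ring with two groups on it, one on each carbon next to the ring nitrogen. On one side sits a trifluoroacetyl group. On the other side sits an azide chain, and that chain is the part to watch. With labels on the reacting atoms, the whole step reads `O=C(c1ccc[c:3]([N:2]=[N+:6]=[N-:4])[n:8]1)C(F)(F)F>>O=C(c1ccc[c:3]2[n:2][n:6][n:4][n:8]12)C(F)(F)F`. As drawn, from left to right, this step is an azide-tetrazole ring closure.

Now read the labels. C3 is the ring carbon that carries the chain. N2 is bonded to C3, N6 is the middle atom of the chain, and N4 is its free end. N8 is the ring nitrogen, and it is bonded to C3 as well. The azide chain carries two formal charges, plus on N6 and minus on N4, and the product as drawn carries none. Both sides hold the same atoms, with nothing added and nothing lost. The carbonyl and its three fluorines are drawn the same on both sides.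

In the drawn product N4 is joined to N8, so a ring closes. That new ring has five atoms, all but one of them nitrogen, and it shares an edge with the six-membered ring.

Throughout, by bond order is meant the Wiberg bond order in the IAO basis. One new bond is drawn: N8-N4 forms. Besides that, C3-N2 and N6-N4 change in bond order.

That leaves three things open for someone who wants to make or keep this compound. How high is the climb from the azide to the top of the path? Where along the path does the transition state lie? And do the bonds change in one stage or in several?

Time to walk the path. Unless something else is named, an energy here is an electronic energy at B3LYP-D3(BJ)/def2-SVP in the gas phase, and a barrier is counted from the minimum at the reactant end of the path. The pair of atoms to look at is N4, the free end of the chain, and N8 in the ring. 2% into the stretch of the path in which the bonds change, the electronic energy at B3LYP-D3(BJ)/def2-SVP in the gas phase stands at 15.1 kcal/mol above the minimum at the reactant end of the path; N8-N4 is 2.42 Å long (bond order 0.10).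

Stay with those same two nitrogens and go on to the top of the path. Where is that top? The transition state comes at 55% of the stretch of the path in which the bonds change. What do the two nitrogens look like at that spot? 55% into the stretch of the path in which the bonds change, the electronic energy at B3LYP-D3(BJ)/def2-SVP in the gas phase stands at 23.8 kcal/mol above the minimum at the reactant end of the path; N8-N4 is 1.89 Å long (bond order 0.53). Judged by how far the bond changes have come, the transition state is central.

Now for the height of the climb, the number a chemist reaches for when planning a reaction. The step faces a barrier in electronic energy above the minimum at the reactant end of the path at B3LYP-D3(BJ)/def2-SVP in the gas phase that comes to 23.8 kcal/mol. Beside it stands a barrier in electronic energy above the minimum at the reactant end of the path at ωB97M-V/def2-TZVP//B3LYP-D3(BJ)/def2-SVP in the gas phase that comes to 22.9 kcal/mol.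

Does the path stop to rest anywhere on the way over? Along the path the bonds change in one stage.

Go over the top now and look at the new ring on the far side, with the eye still on N8-N4. 97% into the stretch of the path in which the bonds change, the electronic energy at B3LYP-D3(BJ)/def2-SVP in the gas phase stands at 12.9 kcal/mol above the minimum at the reactant end of the path; N8-N4 is 1.44 Å long (bond order 1.11). At 97% of that stretch the path is not yet at its end: the energy there lies 4.4 kcal/mol above the minimum at the product end of the path. The step has a reaction energy in electronic energy between the minima at the two ends of the path at B3LYP-D3(BJ)/def2-SVP in the gas phase that comes to 8.5 kcal/mol.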